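`CC(C)/[CH:5]=[S+:7]/[O-:9].c1coc([CH:8]=[CH2:1])c1`

In the sulfine, C5 carries an isopropyl group and a hydrogen and is double-bonded to S7, which bears the oxide oxygen O9; S7 has a formal positive charge and O9 a formal negative one. In the alkene, C8 carries a furan ring and C1 is the terminal methylene end. The reaction with its atom labels is `CC(C)/[CH:5]=[S+:7]/[O-:9].c1coc([CH:8]=[CH2:1])c1>>CC(C)[C@@H:5]1[S:7][O:9][CH2:1][C@H:8]1c1ccco1`. As drawn, from left to right, this step is a 1,3-dipolar cycloaddition of a sulfine (a thiocarbonyl oxide) to an alkene. Two bonds form, C5-C8 and O9-C1, and they close a five-membered ring of C5, S7, O9, C1 and C8. C5-S7 drops to a single bond, and C8-C1 drops to a single bond. The furan ring stays as drawn. The transition state is exo, and its reacting atoms form a ring of five atoms.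

The forecaster reasoned that sulfines were high-energy, weakly bonded dipoles. The forecaster reasoned that two double bonds should give way to two single bonds and that the step should be downhill in electronic energy. It thought that the conjugation of the furan ring with the alkene would be lost in the product, which would cost some exothermicity. The forecaster judged the barrier from the weak polarisation of the dipole.

What follows is electronic energy at ωB97M-V/def2-TZVP on geometries from B3LYP-D3(BJ)/def2-SVP in the gas phase wherever nothing else is named, with each barrier counted from the separated molecules. The calculation finds a barrier of 21.2 kcal/mol in electronic energy above the separated molecules at ωB97M-V/def2-TZVP//B3LYP-D3(BJ)/def2-SVP in the gas phase. The blind forecast of 14.0 kcal/mol for the barrier in electronic energy above the separated molecules at ωB97M-V/def2-TZVP//B3LYP-D3(BJ)/def2-SVP in the gas phase came out 7.2 kcal/mol too low.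

The next kind of energy brings in the vibrations, with a barrier of 22.5 kcal/mol in electronic energy with zero-point energy above the separated molecules at ωB97M-V/def2-TZVP//B3LYP-D3(BJ)/def2-SVP in the gas phase. Enthalpy comes next, at a barrier of 22.0 kcal/mol in enthalpy above the separated molecules at ωB97M-V/def2-TZVP//B3LYP-D3(BJ)/def2-SVP in the gas phase. For harmonic free energy the climb comes out as a barrier of 35.4 kcal/mol in free energy (harmonic, 1 atm) above the separated molecules at ωB97M-V/def2-TZVP//B3LYP-D3(BJ)/def2-SVP in the gas phase. The treatment of low modes after Grimme gives each vibration an entropy between that of a harmonic oscillator and that of a free rotor, closer to the rotor the softer the vibration, while zero-point energy and enthalpy stay harmonic. This treatment yields a barrier of 36.5 kcal/mol in free energy (low modes after Grimme, 1 atm) above the separated molecules at ωB97M-V/def2-TZVP//B3LYP-D3(BJ)/def2-SVP in the gas phase. The other standard state appears in a barrier of 33.5 kcal/mol in free energy (harmonic, 1 M) above the separated molecules at ωB97M-V/def2-TZVP//B3LYP-D3(BJ)/def2-SVP in the gas phase. With the low modes treated after Grimme, that standard state gives a barrier of 34.6 kcal/mol in free energy (low modes after Grimme, 1 M) above the separated molecules at ωB97M-V/def2-TZVP//B3LYP-D3(BJ)/def2-SVP in the gas phase.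

The count can also start from the complex that the two molecules form on the way to the saddle point. From that zero the climb is a barrier of 26.0 kcal/mol in electronic energy above the complex of the two partners at ωB97M-V/def2-TZVP//B3LYP-D3(BJ)/def2-SVP in the gas phase. The same zero in free energy gives a barrier of 29.0 kcal/mol in free energy (harmonic, 1 atm) above the complex of the two partners at ωB97M-V/def2-TZVP//B3LYP-D3(BJ)/def2-SVP in the gas phase.

The step ends in a ring. The path has a reaction energy in electronic energy between the minima at the two ends of the path at ωB97M-V/def2-TZVP//B3LYP-D3(BJ)/def2-SVP in the gas phase that comes to -27.0 kcal/mol. The geometry level has a reaction energy in electronic energy between the minima at the two ends of the path at B3LYP-D3(BJ)/def2-SVP in the gas phase that comes to -30.9 kcal/mol. The two sides have a reaction energy in electronic energy between the separate, relaxed molecules of the two sides at ωB97M-V/def2-TZVP//B3LYP-D3(BJ)/def2-SVP in the gas phase that comes to -33.0 kcal/mol. The blind forecast of -31.0 kcal/mol for the reaction energy in electronic energy between the separate, relaxed molecules of the two sides at ωB97M-V/def2-TZVP//B3LYP-D3(BJ)/def2-SVP in the gas phase came out 2.0 kcal/mol too high, which counts as a hit.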